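From the drawing, `C[C:2]1=[CH:6]CC[CH:5]=[CH:4]1.CC(=O)[C:8]#[C:3]C(F)(F)F>>CC(=O)[C:8]1=[C:3](C(F)(F)F)[C@@H:5]2CC[C@H:6]1[C:2](C)=[CH:4]2`, the bonds to make are C6-C8 and C5-C3, and no bond has to break outright. The rest is a reshuffling of the bonds already there: C6-C2 and C4-C5 each drop to a single bond, C2-C4 rises to a double bond, and C8-C3 goes from a triple to a double bond. The methyl group stays on C2, the acetyl group stays on C8 and the trifluoromethyl group stays on C3. The two methylene carbons between C5 and C6 stay as they are. As drawn, from left to right, this step is a Diels-Alder reaction with an alkyne as the dienophile. Turning an acyl group about its bond to the alkyne carbon can give more than one saddle point, and only one of them is given here, so its barrier is not shown to be the lowest; in a check of twelve reactions of ester and ketone alkynes (b3lyp-d3bj with def2-svp, three starts each, one group turned) two or three were found, the next about as high as the lowest on ten.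

A synthetic chemist next asks how high the climb is, and that number always belongs to a level of theory. The saddle point and the minima on both sides were optimised at B3LYP-D3(BJ)/def2-SVP, and at the saddle point the reacting atoms form a ring of six atoms. Every other level used for this step is a single point on those same structures. How high is the barrier at the level that found the structures? What do the two other levels give for this same saddle point, and how far apart do the numbers lie? I want all three side by side.

Energies are given in electronic energy at B3LYP-D3(BJ)/def2-SVP in the gas phase and a barrier is counted from the separated molecules, unless something else is named. The calculation gives a barrier that comes to 2.9 kcal/mol in electronic energy above the separated molecules at B3LYP-D3(BJ)/def2-SVP in the gas phase. For the overall step I read off a -63.0 kcal/mol reaction energy in electronic energy between the separate, relaxed molecules of the two sides at B3LYP-D3(BJ)/def2-SVP in the gas phase.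

The second level, taken on the same structures, has a barrier that comes to 7.3 kcal/mol in electronic energy above the separated molecules at M06-2X/6-31G(d)//B3LYP-D3(BJ)/def2-SVP in the gas phase. For the overall step it has a -65.3 kcal/mol reaction energy in electronic energy between the separate, relaxed molecules of the two sides at M06-2X/6-31G(d)//B3LYP-D3(BJ)/def2-SVP in the gas phase. Set against B3LYP-D3(BJ)/def2-SVP, M06-2X/6-31G(d)//B3LYP-D3(BJ)/def2-SVP raises the barrier, counted from the separated molecules, by 4.4 kcal/mol; both barriers are in electronic energy in the gas phase.

The third level, again a single point on those structures, has a barrier that comes to 11.0 kcal/mol in electronic energy above the separated molecules at ωB97M-V/def2-TZVP//B3LYP-D3(BJ)/def2-SVP in the gas phase. The overall step carries a -61.3 kcal/mol reaction energy in electronic energy between the separate, relaxed molecules of the two sides at ωB97M-V/def2-TZVP//B3LYP-D3(BJ)/def2-SVP in the gas phase. Set against B3LYP-D3(BJ)/def2-SVP, ωB97M-V/def2-TZVP//B3LYP-D3(BJ)/def2-SVP raises the barrier, counted from the separated molecules, by 8.1 kcal/mol; both barriers are in electronic energy in the gas phase.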